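Student: When someone quotes "the barrier" for this rearrangement, which number do they mean?

Let us begin with the molecule, `C1CC([C@H:2]([O:9][CH:4]=[CH2:8])[CH:3]=[CH2:7])C1`. C2 carries three groups: a cyclobutyl ring, a vinyl group made of C3 and C7, and the oxygen O9. O9 in turn carries a second vinyl group, C4 and C8. The two methylene ends, C7 and C8, are the termini of a chain of six atoms that runs through C3, C2, O9 and C4. In the product `C1CC(/[CH:2]=[CH:3]/[CH2:7][CH2:8][CH:4]=[O:9])C1` the bond C8-C7 forms and the bond O9-C2 breaks. C4-O9 rises to a double bond, giving an aldehyde, and C2-C3 rises to a double bond next to the cyclobutyl ring. C8-C4 drops to a single bond, and C3-C7 drops to a single bond as well. At the transition state the reacting atoms form a ring of six atoms, in a boat shape.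

How high is that saddle point, and how does the answer depend on the kind of energy and on the point from which we count? A convention comes before any number: the level is ωB97M-V/def2-TZVP//B3LYP-D3(BJ)/def2-SVP in the gas phase and the energies are given in electronic energy, unless something else is named; a barrier is counted from the reactant at its lowest located minimum.

With that settled, the calculation finds a 36.0 kcal/mol barrier in electronic energy above the reactant at its lowest located minimum at ωB97M-V/def2-TZVP//B3LYP-D3(BJ)/def2-SVP in the gas phase. There is only one molecule, yet the starting point can still be chosen. Following the path back from the saddle point to the minimum where it ends, one obtains a 36.0 kcal/mol barrier in electronic energy above the minimum at the reactant end of the path at ωB97M-V/def2-TZVP//B3LYP-D3(BJ)/def2-SVP in the gas phase.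

Now the kind of energy. Zero-point energy is the vibrational energy that a molecule keeps even in its lowest quantum state, and it differs between a minimum and a saddle point. Once it is included, going from electronic energy to electronic energy with zero-point energy at B3LYP-D3(BJ)/def2-SVP in the gas phase lowers the barrier, counted from the reactant at its lowest located minimum, by 1.4 kcal/mol. The result is a 34.6 kcal/mol barrier in electronic energy with zero-point energy above the reactant at its lowest located minimum at ωB97M-V/def2-TZVP//B3LYP-D3(BJ)/def2-SVP in the gas phase. For the thermal step that comes next, going from electronic energy to enthalpy at B3LYP-D3(BJ)/def2-SVP in the gas phase lowers the barrier, counted from the reactant at its lowest located minimum, by 1.8 kcal/mol, and the computed value is a 34.3 kcal/mol barrier in enthalpy above the reactant at its lowest located minimum at ωB97M-V/def2-TZVP//B3LYP-D3(BJ)/def2-SVP in the gas phase.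

What does the free energy do? Here going from electronic energy to free energy (harmonic, 1 atm) at B3LYP-D3(BJ)/def2-SVP in the gas phase moves the barrier, counted from the reactant at its lowest located minimum, by 0.8 kcal/mol, which counts as about the same, and this kind of energy yields a 35.2 kcal/mol barrier in free energy (harmonic, 1 atm) above the reactant at its lowest located minimum at ωB97M-V/def2-TZVP//B3LYP-D3(BJ)/def2-SVP in the gas phase. Treating the low modes differently leaves us with a 35.1 kcal/mol barrier in free energy (low modes after Grimme, 1 atm) above the reactant at its lowest located minimum at ωB97M-V/def2-TZVP//B3LYP-D3(BJ)/def2-SVP in the gas phase. With the other standard state and harmonic modes, we arrive at a 35.2 kcal/mol barrier in free energy (harmonic, 1 M) above the reactant at its lowest located minimum at ωB97M-V/def2-TZVP//B3LYP-D3(BJ)/def2-SVP in the gas phase.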